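Which bonds change in `C/[CH:2]=[CH:8]\OC(F)(F)F.N#Cc1ccc([C:5](=[O:3])[O:10][OH:4])cc1>>C[C@@H:2]1[C@H:8](OC(F)(F)F)[O:4]1.N#Cc1ccc([C:5]([OH:3])=[O:10])cc1`, and what barrier belongs to this step?

Three bonds have to be made, C2-O4, C8-O4 and H4-O3, and two have to be broken, O4-H4 and O4-O10. The step drawn here, read from left to right, is an epoxidation of an alkene by a peracid (the Prilezhaev reaction).

The alkene has its double bond between C2 and C8. C2 bears a methyl group and one hydrogen. C8 bears one hydrogen and an ether oxygen, and that oxygen carries a trifluoromethyl group. As drawn, the methyl group and the ether oxygen stand on the same side of the double bond.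

The peracid is a benzene ring with two groups para to each other: a cyano group and the peracid group. In the peracid group, C5 is attached to the ring, joined by a double bond to O3 and by a single bond to O10. O10 is joined to O4, and O4 carries H4.

O4 is the atom handed over to the alkene. The O4-O10 bond breaks, while C2-O4 and C8-O4 form. The C2-C8 bond drops to a single bond. H4 moves within the peracid: the O4-H4 bond breaks and H4-O3 forms. The C5-O3 bond drops to a single bond, and O10-C5 rises to a double bond.

New in the first product is a three-membered ring of C2, C8 and O4, an epoxide that bears the methyl group on C2 and the trifluoromethoxy group on C8. New in the second is a carboxylic acid group in place of the peracid group, with the cyano group still on the ring.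

On geometries from B3LYP-D3(BJ)/def2-SVP throughout: electronic energies in the gas phase, with barriers from the separated molecules. -4.4 kcal/mol: by so much this step's barrier moves from M06-2X/def2-TZVP, 26.2 kcal/mol, to ωB97M-V/def2-TZVP, 21.8 kcal/mol. Its class, 176 steps computed alike, has a median of -3.9 kcal/mol for that change, with eight of ten from -4.4 kcal/mol to -3.1 kcal/mol: this step lies at the lower edge of that span. What to allow for on a next step of this class computed alike: 0.8 kcal/mol around the barrier at M06-2X/def2-TZVP with the class's median added, as in eight of ten or more of these steps. On this step itself 26.2 kcal/mol with the median added gives 22.3 kcal/mol, 0.5 kcal/mol from the 21.8 kcal/mol at ωB97M-V/def2-TZVP: within that allowance; taken as it is, the barrier at M06-2X/def2-TZVP misses that at ωB97M-V/def2-TZVP by 4.4 kcal/mol; this step is itself among the 176 steps counted.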